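The problem as it is set concerns one intramolecular step, `[H]/N=C/[CH:4](CC[C:1](C)=[O:6])[NH2:9]>>[H]/N=C/[C:4](CC[CH:1](C)[OH:6])=[N:9]\[H]`. The convention for the answer is this: unless something else is named, an energy here is an electronic energy at B3LYP-D3/TZVP in the gas phase, and a barrier is counted from the reactant as the data set optimised it on its own. The energies are the RGD1 data set's own, at B3LYP-D3/TZVP; the set assigned the saddle point to this reaction with a trained classifier and reports no path followed from it at a DFT level; bond orders and charges are ours, at B3LYP-D3(BJ)/def2-SVP on the data set's geometries. Wanted are the barrier and, at the saddle point, the lengths of the four bonds to hydrogen that form or break. How high is the one, and how long are the others?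

The solution begins with the drawn structures. In the reactant `[H]/N=C/[CH:4]([NH2:9])CC[C:1](C)=[O:6]`, C4 carries the hydrogen H4 and the amino nitrogen N9, and N9 carries H9. Two methylene groups tie C4 to the carbonyl carbon C1, which is doubly bonded to O6. In the product `[H]/[N:9]=[C:4](\C=N\[H])CC[CH:1](C)[OH:6]`, the former H4 sits on C1 and the former H9 on O6. Four bonds to hydrogen therefore change. C1-H4 forms and O6-H9 forms. C4-H4 breaks and N9-H9 breaks. C4-N9 rises to a double bond, and C1-O6 drops to a single bond. The atoms C4, H4, C1, O6, H9 and N9 make up a ring of six at the saddle point. The ketone of the reactant has become a secondary alcohol in the product, and the amine an imine next to the imine that both sides share.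

What would one expect from the structures alone? The forecaster reasoned that a double hydrogen transfer of this kind, with no metal and no acid to assist, should be costly. It reasoned that the carbonyl double bond would have to be given up while hydride character develops at H4 and imine character at N9. The forecaster thought that the neighbouring imine and the nitrogen lone pair should help somewhat, but that the geometric demands of the tethered ring would keep the cost up. For the geometry, the forecaster judged the hydride transfer between the two carbons to be the demanding event, so that C4-H4 should be clearly elongated. It thought that the proton transfer from nitrogen to oxygen would stand earlier in its own change, with O6-H9 expected to be rather long but clearly forming.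

On the height, the calculation gives a barrier of 46.4 kcal/mol in electronic energy at B3LYP-D3/TZVP in the gas phase (above the reactant as the data set optimised it on its own). On that figure, the blind forecast of 37.0 kcal/mol for the barrier in electronic energy at B3LYP-D3/TZVP in the gas phase (above the reactant as the data set optimised it on its own) was 9.4 kcal/mol too low. Between the two sides the calculation gives a reaction energy of 4.8 kcal/mol in electronic energy at B3LYP-D3/TZVP in the gas phase (between the molecules of the two sides, each as the data set optimised it on its own). For the back reaction it gives a reverse barrier of 41.6 kcal/mol in electronic energy at B3LYP-D3/TZVP in the gas phase (above the product as the data set optimised it on its own).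

On the geometry, the saddle point shows lengths of 1.26 Å for C1-H4 and 1.59 Å for O6-H9 and 1.63 Å for C4-H4 and 1.08 Å for N9-H9 at the transition state. On the breaking carbon-hydrogen bond, the forecast of 1.38 Å for C4-H4 was 0.25 Å too short. On the forming oxygen-hydrogen bond, the forecast of 1.32 Å for O6-H9 was 0.27 Å too short.

How far each bond has changed is a question of bond orders, and here the charges are IAO charges and the bond orders are of Wiberg's kind, in the IAO basis, at B3LYP-D3(BJ)/def2-SVP on the data set's geometries. For the hydrogen H4: C4-H4 has made 71% of its change in bond order at the transition state, and C1-H4 has made 65% of its change in bond order. For the hydrogen H9: N9-H9 has made 21% of its change in bond order, and O6-H9 has made 19% of its change in bond order. Setting the two transfers side by side, C4-H4 is further along than O6-H9 at the transition state, and at the transition state, N9-H9 is less advanced than C1-H4. The two heavy-atom bonds of the ring show a C4-N9 bond order of 1.38 at the transition state and a C1-O6 bond order of 1.31. Over the whole ring, the four forming and breaking bonds have made 44% of their change in bond order on average, and this is a central transition state. The unevenness between the two hydrogens is expressed by a synchronicity of 0.64 at the transition state.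

Answer: a barrier of 46.4 kcal/mol in electronic energy at B3LYP-D3/TZVP in the gas phase (above the reactant as the data set optimised it on its own); C1-H4 at 1.26 Å and O6-H9 at 1.59 Å and C4-H4 at 1.63 Å and N9-H9 at 1.08 Å at the transition state.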